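Looking at `c1c2ccccc2nc(CO[c:5]2ccc[c:4]([C@H](O)CN)[cH:8]2)c1.[CH3:1]>>c1c(CO[C:5]2C=CC=[C:4]([C@H](O)CN)[C@@H:8]2[CH3:1])nc2ccccc2c1`, how high is the barrier, and how long is C8-C1 in the transition state?

Seeing these structures, the forecaster thought of a methyl radical adding to a ring carbon, and it reasoned that the new carbon-carbon bond would repay the disturbance to the ring. The forecaster pictured the unpaired electron spreading over C4, C5 and the ring carbon para to C8.

The step is an attack of a small carbon radical on a carbon of a six-membered aromatic ring.

Now let us follow that reasoning toward a barrier. The forecaster reasoned that a methyl radical was small and nearly neutral in polarity; it expected substituent effects to be modest. The lone pair of the alkoxy oxygen on C5 should give slight help to the spreading radical. The hydroxyalkyl group on C4 should offer a small benefit as well. Against this, the two groups beside C8 should hinder the incoming methyl mildly. The forecaster concluded that these influences would nearly cancel, and it expected an electronic barrier close to that of simple addition to an arene.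

Then comes the cost of joining two species. The forecaster argued that the union should give up translational and rotational entropy, and that this free-energy cost would sit on top of the electronic barrier. Low modes of the transition state should offset part of that cost. The large flexible substrate should change this picture only slightly. The forecaster concluded that the free-energy barrier would combine these parts.

For the geometry, the forecaster assumed an early transition state, so it expected C8-C1 to be well stretched beyond its final length.

Now for the calculation. For what follows, values are gas-phase free energy (1 atm, 298 K, Grimme's treatment of low modes), counted from the isolated molecules. The geometries and energies rest on OrbMol v2 (a neural network potential).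

For your first question, the calculation arrives at a barrier of 18.3 kcal/mol. The blind guess of 17.2 kcal/mol for the barrier lay 1.1 kcal/mol too low. The step comes with a reaction energy of -4.3 kcal/mol between the isolated, relaxed molecules of the two sides. The path was followed from one initial conformer.

Your second question needs the geometry, so look at the ring around C8. The two ring bonds there show a C5-C8 length of 1.39 Å at the reactant end of the path and C4-C8 measuring 1.38 Å at the path's reactant end. The next picture has a C5-C8 length of 1.42 Å at the saddle and C4-C8 measuring 1.41 Å in the transition state. The third has C5-C8 of length 1.50 Å at the product end and C4-C8 measuring 1.51 Å in the path's last minimum. The new bond in that picture has C8-C1 measuring 1.54 Å in the path's last minimum. For the forming bond, the optimised structure of the saddle point has C8-C1 at 2.18 Å at the transition state. The guess of 2.27 Å for C8-C1 proved 0.09 Å too long. The potential approximates ωB97M-V/def2-TZVPD. To match DFT on similar steps, the energy of the separated reactants was raised by four tenths of a kcal/mol.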